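Take `[H]/[N:1]=[C:3](/C)[C:8](=[O:7])[NH:5]O>>C[C:3]([NH:1][NH:5]O)=[C:8]=[O:7]`: N5-N1 has to be made and N5-C8 has to be broken. This step is classed by the bonds that change in it: a nitrogen-nitrogen bond forms, a carbon-nitrogen bond breaks, a carbon-carbon single bond becomes a double bond and a carbon-nitrogen double bond becomes a single bond; the other members are steps that start from one molecule, taken from a public data set and computed anew, that share this pattern. For the class it counts which bonds change and which of them share an atom, nothing else in the molecule; no member has more than 9 non-hydrogen atoms.

What is the reactant? It is an open chain with an imine at one end and an N-hydroxy amide at the other. C3 is the imine carbon: it bears a methyl group, a double bond to N1 and a single bond to the carbonyl carbon C8. N1 bears one hydrogen. C8 bears O7 as its carbonyl oxygen and N5 as its amide nitrogen. N5 bears one hydrogen and a hydroxyl group.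

Where does N5 end up? N5 is bonded to C8 in the reactant and to N1 in the product. C3 and C8 stand between N1 and N5 in the reactant chain.

What becomes of the bonds between them? C3-N1 drops to a single bond, and C8-C3 rises to a double bond.

What do the reacting atoms form at the saddle point? Four of the five labelled atoms, N1, C3, C8 and N5, form a ring there, and O7 lies outside it.

What is new in the product? It is a ketene: C8 now bears C3 and O7 alone, and C3 bears a chain of two nitrogens joined through the new N5-N1 bond.

Measured from the minimum at the reactant end of the path, the two barriers share one level, B3LYP-D3(BJ)/def2-SVP in the gas phase, which also gave geometries and harmonic frequencies; in this class one molecule passes through the saddle point. Vibrations keep half a quantum each even at absolute zero: the zero-point energy; its change on the way to the saddle point goes into the barrier. This step has an electronic barrier of 77.8 kcal/mol; with zero-point energy it stands at 76.6 kcal/mol: a correction of -1.2 kcal/mol. Counted over 56 of the class's steps, the correction has a median of -2.1 kcal/mol; the middle four fifths reach from -2.8 kcal/mol to -1.5 kcal/mol; the step told here lies over that range. With 2.1 kcal/mol taken off, the electronic barrier met the barrier with zero-point energy within 0.7 kcal/mol in at least four of five counted steps; the same serves for a further step of the class. Checked on this step itself: 75.7 kcal/mol from the rule, 76.6 kcal/mol from the calculation, a distance of 0.9 kcal/mol, outside the margin.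

How often such an estimate holds was counted on some computed cases of the class; for further cases it may hold less often.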